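Which bonds change in the step `C/[N:4]=[C:6](\CC#N)[O:1][C:8](C)=O>>C[N:4]([C:6](CC#N)=[O:1])[C:8](C)=O`, and what does the calculation give for its barrier? As drawn, from left to right, this step is a Mumm rearrangement.

N4-C8 has to be made and O1-C8 has to be broken. One bond forms and one bond breaks, and both of them end at the same carbon, C8, the carbonyl carbon of an acetyl group. In the reactant this acetyl group is attached through C8 to O1, and O1 is joined by a single bond to C6. C6 carries two further neighbours: the methylene carbon of a cyanomethyl group, and N4, to which it is doubly bonded. N4 carries a methyl group and has no bond to C8. The reacting atoms lie in an open chain in the order N4, C6, O1, C8, and neither side of the reaction contains a ring. Both structures are neutral, with no formal charge on any atom, and both sides hold the same atoms in one molecule. The acetyl group passes from O1 to N4, the two atoms attached to C6. C6-O1 rises to a double bond, and C6-N4 drops to a single bond. The cyanomethyl group stays on C6, the methyl group stays on N4, and C8 keeps its methyl group and its own carbonyl oxygen. The product is an imide: N4 now bears three carbons, namely its methyl carbon, C6 and C8, and O1 is now the carbonyl oxygen of C6.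

Counted from the reactant at its lowest located minimum: electronic energies, gas phase, geometries from B3LYP-D3(BJ)/def2-SVP throughout. This step's barrier reads 19.3 kcal/mol at B3LYP-D3(BJ)/def2-SVP and 18.8 kcal/mol at B3LYP-D3(BJ)/def2-TZVP, a move by -0.5 kcal/mol. Among the 96 steps of its class computed alike the median move is -0.1 kcal/mol; between -0.6 kcal/mol and +0.5 kcal/mol lie eight of ten: this step lies inside that span. The class's median move, -0.1 kcal/mol, is small: what counts on a next step of this class computed alike is the allowance: the barrier at B3LYP-D3(BJ)/def2-SVP with the median added came within 0.6 kcal/mol of the barrier at B3LYP-D3(BJ)/def2-TZVP in eight of ten or more of these steps. For this step too the sum came within the allowance: 19.2 kcal/mol, 0.4 kcal/mol from its barrier at B3LYP-D3(BJ)/def2-TZVP; taken as it is, the barrier at B3LYP-D3(BJ)/def2-SVP misses that at B3LYP-D3(BJ)/def2-TZVP by 0.5 kcal/mol; this step is one of the 96 steps counted.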